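`CC(=O)O[C@@H:7]([CH2:3][CH:9]=[CH2:6])[CH:5]=[CH2:8]>>CC(=O)O/[CH:7]=[CH:5]/[CH2:8][CH2:6][CH:9]=[CH2:3]`

`CC(C)[C@@H:7]([CH2:3][CH:9]=[CH2:6])[CH:5]=[CH2:8]>>CC(C)/[CH:7]=[CH:5]/[CH2:8][CH2:6][CH:9]=[CH2:3]`

One class holds both reactions shown: taken from left to right as drawn, either one is a Cope rearrangement.

The same six labelled carbons carry the bond changes in the acetoxy member and the isopropyl member, so one account of those bonds serves both. Left-hand side of each: an open chain with C7 as a stereocentre, bearing a hydrogen, the varied group, the vinyl unit of C5 and C8, and the allyl unit of C3, C9 and C6. Right-hand side of each: an open chain again, with C8 and C6 as its two methylene carbons in the middle.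

New on the right is the carbon-carbon single bond C6-C8: it forms. Gone is C3-C7: it breaks. C6-C9 drops to a single bond and so does C5-C8. C9-C3 rises to a double bond and so does C7-C5.

The one changed group is the one on C7: in the acetoxy member an acetoxy group, bound through its single-bonded oxygen; in the isopropyl member an isopropyl group, bound through its central carbon. On the left it sits directly on C7, an atom whose bonds change. On the right it is on C7 too, now an alkene carbon and no stereocentre, with the group drawn trans to C8 across C7-C5.

Lower means further towards the negative; at 1.0 kcal/mol or less apart, two reaction energies are too close to call; gas phase and electronic energy are common to the four reaction energies; the four numbers rest on the structures optimised at B3LYP-D3(BJ)/def2-SVP; either member's reaction energy is a difference between the reactant and the product, each at its lowest located minimum: right-hand side less left-hand side.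

The acetoxy member has a reaction energy of -0.2 kcal/mol at M06-2X/def2-TZVP, the isopropyl member one of -1.8 kcal/mol: the isopropyl member is lower in reaction energy by 1.6 kcal/mol.

For the reaction energy at ωB97M-V/def2-TZVP the calculation returns 0.7 kcal/mol for the acetoxy member and -1.9 kcal/mol for the isopropyl member, so that the isopropyl member lies 2.6 kcal/mol lower.

The isopropyl member's reaction energy less the acetoxy member's equals the energy of an exchange on paper, in which the isopropyl member's reaction runs forwards and the acetoxy member's backwards.

The acetoxy member's reaction energy shifts by +0.9 kcal/mol between M06-2X/def2-TZVP and ωB97M-V/def2-TZVP; the isopropyl member's shifts by -0.1 kcal/mol; the difference was -1.6 kcal/mol and becomes -2.6 kcal/mol: a change of 1.0 kcal/mol.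

From 191 reactions of this class 247 pairs were formed and counted: this change of level shifts a reaction energy by 0.4 kcal/mol and the difference within a pair by 0.4 kcal/mol, median sizes; in eight pairs out of ten the difference changes by at most 0.7 kcal/mol; for the 178 pairs that can be ranked at M06-2X/def2-TZVP, the ranking at ωB97M-V/def2-TZVP is the same in 159, reversed in none and too close to call in 19; this pair was itself counted.

In the case of one more pair from this class, take the difference as it stands at M06-2X/def2-TZVP and use that value at ωB97M-V/def2-TZVP: eight pairs out of ten stay within 0.7 kcal/mol; the lower member stays the lower in 159 of 178 pairs that can be ranked; single reaction energies are shifted no more than differences in this class: 0.4 kcal/mol against 0.4 kcal/mol in the median; agreement between the two settings is counted; the accuracy of either level is a separate matter.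

Carried over unchanged, this pair's difference would be off by 1.0 kcal/mol, outside the 0.7 kcal/mol allowed; and the isopropyl member keeps the lower reaction energy from M06-2X/def2-TZVP to ωB97M-V/def2-TZVP.

How often such an estimate holds was counted on some computed cases of the class; for further cases it may hold less often.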